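The groups at the reacting atoms can be read off the step as drawn: `CC(=O)[N-:7][N+:6](C)=[CH2:3].COC(OC)[C:1]#[CH:4]>>COC(OC)[C:1]1=[CH:4][CH2:3][N:6](C)[N:7]1C(C)=O`. The step drawn here, read from left to right, is a 1,3-dipolar cycloaddition of an azomethine imine to an alkyne.

What does the azomethine imine carry? Its three-atom chain runs C3, N6, N7. C3 is a methylene end, joined to N6 by a double bond. N6 bears a methyl group and a formal positive charge. N7, joined to N6 by a single bond, bears an acetyl group and a formal negative charge.

What does the alkyne carry? Its triple bond joins C1 and C4. C4 is the terminal carbon and bears one hydrogen. C1 bears a dimethoxymethyl group, a carbon with two methoxy groups and one hydrogen.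

What stands on the product side? One molecule, with a five-membered ring made up of C1, C4, C3, N6 and N7 and with no formal charge on any atom.

Which bonds are new, and which are gone? C3-C4 forms, between the methylene end and the terminal alkyne carbon. N7-C1 forms, between the acetyl-bearing nitrogen and the carbon with the dimethoxymethyl group. C3-N6 drops to a single bond. C4-C1, a triple bond on the left, stands as a double bond on the right. No bond is lost outright.

The comparison is of electronic energies in the gas phase; each reaction energy is taken between the separate, relaxed molecules of the two sides; the two levels differ in how the energy is computed, not in the structures: the geometries are those of B3LYP-D3(BJ)/def2-SVP. This step's reaction energy reads -58.6 kcal/mol at B3LYP/def2-SVP and -67.3 kcal/mol at B3LYP-D3(BJ)/def2-SVP, a shift of -8.7 kcal/mol. In this class, with 448 steps counted, the median shift is -8.1 kcal/mol and eight of ten fall between -9.6 kcal/mol and -6.9 kcal/mol; not among those counted, this step lies inside that span. For a further step of this class, take 8.1 kcal/mol off its reaction energy at B3LYP/def2-SVP to estimate the one at B3LYP-D3(BJ)/def2-SVP, usually to within 1.5 kcal/mol (how far that span reaches from its median); the margin is on the shift between the two levels alone, not on how accurate either level is. Applied to this step, the rule turns -58.6 kcal/mol into -66.7 kcal/mol (less 8.1 kcal/mol); the calculation at B3LYP-D3(BJ)/def2-SVP has -67.3 kcal/mol, 0.6 kcal/mol away, inside the margin; the rule aside, 8.7 kcal/mol separates the value at B3LYP/def2-SVP from the value at B3LYP-D3(BJ)/def2-SVP.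

How often such an estimate holds was counted on some computed cases of the class; for further cases it may hold less often.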